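Bonds to make and break in `COC(=O)[C:7](/[CH:5]=[CH:8]/c1ccccc1Cl)=[N+:6]=[N-:2]>>COC(=O)[C:7]1=[CH:5][C@@H:8](c2ccccc2Cl)[N:2]=[N:6]1`: C8-N2 is the one bond that forms, nothing breaks, and the rest is bond orders shifting along the chain. Note to self: walk the chain atom by atom. C7 carries the ester group and the diazo unit, with N6 in the middle of that unit and N2 at its end. C7 is also joined to C5, the inner alkene carbon. C8 is the outer alkene carbon, and it carries the chlorophenyl ring, with the chlorine ortho to the alkene. The alkene is drawn E. Formal charges in the reactant: plus on N6, minus on N2. The product as drawn has no formal charges. Walking from N2 through N6, C7 and C5 reaches C8, so joining N2 to C8 closes the chain. Count the ring in the product: C7, C5, C8, N2 and N6, five atoms, with the ester group on C7 and the chlorophenyl ring on C8. C5-C7 rises to a double bond. C8-C5 drops to a single bond, and so does C7-N6. N6-N2 is drawn double on both sides, so the drawing alone says nothing about it. C8 ends up with four different neighbours, hydrogen, N2, C5 and the aryl carbon, and the product is drawn as one stereoisomer at that centre. So one open chain, one new bond, one ring. How high is the pass for this closure?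

Energies are electronic, at B3LYP-D3(BJ)/def2-SVP; the barrier is counted from the minimum at the reactant end of the path; each number in a solvent rests on single points at the gas-phase geometries and is set against the gas phase; 0.5 kcal/mol or less counts as about the same. For the closure of N2 onto C8, the calculation gives a barrier of 27.2 kcal/mol in the gas phase. Acetonitrile lowers the barrier by 0.8 kcal/mol in the conductor-like model and lowers it by 1.3 kcal/mol in SMD. Toluene lowers the barrier by 0.5 kcal/mol in the conductor-like model and lowers it by 0.6 kcal/mol in SMD: the first counts as about the same as in the gas phase. The ester group on C7 and the chlorophenyl ring on C8 keep their bonds as drawn. In the conductor-like model the barrier comes out about the same in acetonitrile and in toluene: 0.3 kcal/mol apart. The charges are IAO charges. The labelled atoms are, as drawn, the diazo carbon C7, its nitrogens N6 and N2, and the alkene carbons C5 and C8; at them C8-N2 forms, C5-C7 rises to a double bond, C8-C5 and C7-N6 drop to single bonds, and N6-N2 stands drawn double on both sides. Signs aside, the labelled atoms bear 0.31 e less charge at the transition state than at the reactant end of the path. Take 100 steps computed alike whose labelled atoms bear over 0.10 e less charge, signs aside, at the transition state: acetonitrile in the conductor-like model lowers the barrier in 31 of them, leaves it about the same in 35 and raises it in 34; this step is among the 31 with the lower barrier; in SMD acetonitrile lowers this step's barrier.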